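`Br[C:9]1=[CH:5][C@@H:8](c2ccccc2)[N:1]=[N:3][CH2:7]1`

C8-N1 and C7-N3 are the two bonds to track in `Br[C:9]1=[CH:5][C@@H:8](c2ccccc2)[N:1]=[N:3][CH2:7]1>>Br[C:9](/[CH:5]=[CH:8]\c1ccccc1)=[CH2:7].[N:1]#[N:3]`: both break, and no bond forms between atoms that were unbonded. The reactant is a neutral six-membered ring, closed through C9, C5, C8, N1, N3 and C7. It carries two double bonds, one between C9 and C5 and one between N1 and N3. C8 is the stereocentre: it bears a phenyl group and one hydrogen. C7 is a methylene carbon. C9 bears bromine and C5 bears one hydrogen.

Two molecules come out of this ring. One is dinitrogen, where N3-N1 goes from a double to a triple bond. The other is an open-chain diene. In it, C8-C5 rises to a double bond, drawn in the (Z) form, with the phenyl group at its C8 end. C9-C7 rises to a double bond too, and C7 is now a terminal methylene end on the bromine-bearing C9. C5-C9 drops to a single bond, the link between the two new double bonds.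

For this reaction's class there is a card (the numbers of one class's reactions, counted together), made from 48 reactions that we computed ourselves; as drawn, each is a retro-Diels-Alder loss of dinitrogen from a 3,6-dihydropyridazine to a diene; all of them start from a 3,6-dihydropyridazine with groups beside nitrogen and on the double bond; where a reaction has more than one path, the card counts the one that forms the new stereogenic double bond in the (Z) form. The setting: electronic energy, ωB97M-V/def2-TZVP//B3LYP-D3(BJ)/def2-SVP, the gas phase; a barrier is measured from the minimum at the reactant end of the path. With 14.0 kcal/mol as their median, eight of ten of the card's barriers fall between 11.0 kcal/mol and 16.7 kcal/mol. For a member left out, the estimate by the others' median lies 2.1 kcal/mol from its calculated barrier on the mean; it comes within two kcal/mol for 40% of the members. Estimated from the other members alone, this reaction's barrier is 14.0 kcal/mol. For this reaction the calculation gives a barrier of 13.6 kcal/mol. Among the card's barriers this one lies inside the span that holds eight of ten. The estimate is 0.4 kcal/mol too high; this miss is smaller than the card's mean error, 2.1 kcal/mol. The card tells the two breaking bonds by their length: in each of its reactions the shorter one and the longer one; at the saddle point, the shorter breaking bond (C7-N3 here) spans 1.71 Å to 1.84 Å over the card's middle eight tenths, is estimated at 1.80 Å and calculated at 1.72 Å; the longer breaking bond (C8-N1 here) spans 1.85 Å to 1.97 Å over the card's middle eight tenths, is estimated at 1.88 Å and calculated at 1.95 Å.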